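`C1C[N+:8]([O-:1])=[CH:4]C1.C/[CH:3]=[CH:6]/C(F)(F)F>>C[C@@H:3]1[O:1][N:8]2CCC[C@@H:4]2[C@H:6]1C(F)(F)F`

`C1C[N+:8]([O-:1])=[CH:4]C1.C/[CH:3]=[CH:6]/CO>>C[C@H:3]1[O:1][N:8]2CCC[C@H:4]2[C@@H:6]1CO`

Read from left to right, both reactions drawn here are of one class: each is a 1,3-dipolar cycloaddition of a nitrone to an alkene.

The trifluoromethyl member and the hydroxymethyl member share one nitrone: a ring of five atoms made up of N8, C4 and three methylene carbons, with O1 bonded to the positively charged N8 and a double bond between N8 and C4. Their alkene partners share one skeleton: C3 bears a methyl group and is double-bonded to C6, and the two substituents stand trans across that double bond. Two bonds form in both reactions: C4-C6 joins the ring carbon of the nitrone to one alkene carbon, and O1-C3 joins the nitrone oxygen to the other. No bond breaks as drawn. C4-N8 drops to a single bond, and C6-C3 drops to a single bond. The formal charges on N8 and O1 are absent from the products. The one group that is changed sits on C6: a trifluoromethyl group in the trifluoromethyl member, a hydroxymethyl group in the hydroxymethyl member. C6 is an atom of the new bond C4-C6, so the changed group stands directly on a reacting atom. Each product is bicyclic: a new ring of five atoms, O1, N8, C4, C6 and C3, is fused to the nitrogen ring along C4-N8.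

At 1.0 kcal/mol or less a gap counts as too close to call; the zero of both barriers is the separated molecules; the numbers compared are electronic energies at B3LYP-D3(BJ)/def2-SVP; the geometries come from the gas phase for both media. The barriers in the gas phase are 4.5 kcal/mol for the trifluoromethyl member and 8.7 kcal/mol for the hydroxymethyl member; the trifluoromethyl member's is the lower by 4.2 kcal/mol. In a conductor-like polarizable continuum model of toluene the barrier is 6.4 kcal/mol for the trifluoromethyl member and 10.8 kcal/mol for the hydroxymethyl member: the two lie 4.4 kcal/mol apart, and the trifluoromethyl member has the lower barrier. Set against the gas phase, the conductor-like model of toluene moves the trifluoromethyl member's barrier by +1.9 kcal/mol and the hydroxymethyl member's by +2.1 kcal/mol; the gap, the hydroxymethyl member's barrier less the trifluoromethyl member's, goes from +4.2 kcal/mol to +4.4 kcal/mol: a move of 0.2 kcal/mol. Over 211 counted pairs, made of 286 reactions of this class, 1.6 kcal/mol is the median size of a barrier's move and 0.3 kcal/mol that of a gap's; eight of ten gaps move by 0.5 kcal/mol or less; where the gap is called in the gas phase, in 136 pairs, the order holds in the conductor-like model of toluene in 125, turns in none and is too close to call in 11; this pair is one of those counted. With a further pair of the class in view, take the gap in the gas phase as the estimate of the gap in the conductor-like model of toluene, usually to within 0.5 kcal/mol; against a gap's 0.3 kcal/mol, a barrier's own median move is 1.6 kcal/mol: twice as much or more; these numbers are on the change of medium alone, not on how true the continuum model is. The gap of this pair moves by 0.2 kcal/mol, which lies within the 0.5 kcal/mol that covers eight cases of ten; the trifluoromethyl member has the lower barrier in the gas phase and in the conductor-like model of toluene alike: the order holds.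

How often such an estimate holds was counted on some computed cases of the class; for further cases it may hold less often.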